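`[CH3:3][OH:5].FC(F)[C:6](C(F)(F)F)=[O:8]>>[CH2:3]=[O:5].FC(F)[C@@H:6](C(F)(F)F)[OH:8]`

`[CH3:3][OH:5].CC(C)C[C:6](C(F)(F)F)=[O:8]>>[CH2:3]=[O:5].CC(C)C[C@@H:6](C(F)(F)F)[OH:8]`

Each of the two reactions drawn here, read from left to right, is an uncatalysed transfer of two hydrogens from an alcohol to a carbonyl group.

Both reactions start from the same alcohol, methanol, and in both the reacting atoms carry the same labels. In methanol, C3 carries H3, O5 carries H5, and C3 is singly bonded to O5. The partner in each reaction is a ketone whose carbonyl carbon C6 is double-bonded to O8 and bears a trifluoromethyl group. Two bonds form, H3-C6 and H5-O8, and two break, H3-C3 and O5-H5. C3-O5 rises to a double bond, and C6-O8 drops to a single bond. The one group that is changed is the remaining substituent on C6: a difluoromethyl group in the difluoromethyl member, an isobutyl group in the isobutyl member. This group is bonded directly to C6, an atom that gains a bond to the former H3, and it stands two bonds from O8. None of its own atoms belongs to a bond that forms or breaks. The products of each reaction are formaldehyde, with C3 double-bonded to O5, and a secondary alcohol, in which C6 carries the former H3, the trifluoromethyl group and the changed group, while O8 carries the former H5. In each drawn alcohol, C6 is a stereocentre with one specified configuration.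

A barrier means, for both members, the height above the separated molecules; the barriers are given in electronic energy, all of them at B3LYP-D3(BJ)/def2-SVP; gaps of 1.0 kcal/mol or less are left uncalled; both media use one set of geometries, optimised in the gas phase. In the gas phase one finds a barrier of 13.4 kcal/mol for the difluoromethyl member and of 19.9 kcal/mol for the isobutyl member: the two lie 6.5 kcal/mol apart, and the difluoromethyl member has the lower barrier. In a conductor-like polarizable continuum model of toluene, the difluoromethyl member has a barrier of 14.8 kcal/mol and the isobutyl member one of 21.2 kcal/mol, a gap of 6.4 kcal/mol with the difluoromethyl member as the lower. With the change of medium the difluoromethyl member's barrier moves by +1.4 kcal/mol and the isobutyl member's by +1.3 kcal/mol; the isobutyl member's barrier less the difluoromethyl member's makes a gap of +6.5 kcal/mol before the change and of +6.4 kcal/mol after, a move of 0.1 kcal/mol. Taking the counted pairs of the class together, 257 pairs of 234 reactions, the median size of a barrier's move is 1.4 kcal/mol, that of a gap's move 0.2 kcal/mol; 0.5 kcal/mol or less is the move of eight gaps in ten; of the 139 pairs whose gap is called in the gas phase, the order in the conductor-like model of toluene is the same in 124, the reverse in none and too close to call in 15; this pair is one of those counted. Turning to a further pair of the class, the gap in the gas phase stands for the gap in the conductor-like model of toluene, give or take 0.5 kcal/mol in eight cases of ten; the barriers themselves move at least twice as far: 1.4 kcal/mol in the median against 0.2 kcal/mol; how true the continuum model is lies outside these numbers. For this pair the gap's move is 0.1 kcal/mol: within the 0.5 kcal/mol that covers eight cases of ten; and the order stands: the lower barrier is the difluoromethyl member's in the gas phase and in the conductor-like model of toluene.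

How often such an estimate holds was counted on some computed cases of the class; for further cases it may hold less often.

The gas-phase barriers are better taken from ωB97M-V/def2-TZVP, which on the same geometries gives 23.5 kcal/mol for the difluoromethyl member and 29.7 kcal/mol for the isobutyl member.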